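The forecaster saw the drawn structures, the bonds that change, the level, the medium and what was asked. It saw no number of the calculation. I start from the same drawing: `Fc1ccc([N:2]=[N+:7]=[N-:5])cc1.c1coc([C:9]#[CH:3])n1>>Fc1ccc(-[n:2]2[n:7][n:5][cH:3][c:9]2-c2ncco2)cc1`.

As drawn, from left to right, this step is a 1,3-dipolar cycloaddition of an azide to an alkyne.

Partner A is `[N-:5]=[N+:7]=[N:2]c1ccc(F)cc1`, which bears N2, N5 and N7, and partner B is `[CH:3]#[C:9]c1ncco1`, which bears C3 and C9.

I read the azide chain from the ring outward. N2 carries the aryl ring, N7 stands in the middle and N5 is the free end. The fluorine stands on that ring, para to N2. On the alkyne, C9 carries the oxazole ring and C3 carries the hydrogen. Two bonds must form: N2-C9 and N5-C3. The drawn product holds a five-membered ring.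

Now the forecaster's line of thought, step by step. It reasoned, probably wrongly, that the aryl group on N2 would shift some electron density toward N5; such a ring tends instead to draw lone-pair density from N2. The forecaster mistook N5 for the more nucleophilic end of the azide, which is in fact the substituted nitrogen, N2. It reasoned that the oxazole ring on C9 would polarize the triple bond. It expected C3 to be the more electrophilic site. The forecaster concluded that N5 should reach for C3 and that N2-C9 should trail. It guessed a length for each forming bond, with N5-C3 the shorter.

The forecaster thought the alkyne would have to bend before the ring could close. It thought the azide would have to leave its straight line too. It reasoned that the aryl groups would ease this cost only slightly. It guessed a figure for the barrier above the complex of the two partners. The forecaster inferred from its two lengths that the transition state would be central.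

I turn to the calculation now, one question at a time. Does anything stop on the way from the partners to the ring?

The path has a single stage.

I take the bond at the aryl nitrogen. The optimised structure has an N2-C9 distance of 2.28 Å at the transition state. The forecast of 2.26 Å for N2-C9 turned out 0.02 Å too short, which counts as a hit.

Now the bond at the end of the alkyne. The saddle point has an N5-C3 distance of 2.07 Å at the transition state. The forecast of 2.12 Å for N5-C3 turned out 0.05 Å too long, which counts as a hit.

I want the other end of the path for scale. The ring in the product has an N2-C9 distance of 1.37 Å at the product end of the path and an N5-C3 distance of 1.35 Å.

How far have the bonds come? Distances alone leave me short of a measure. Bond orders are Wiberg bond orders in the IAO basis and charges are IAO charges, at B3LYP-D3(BJ)/def2-SVP. The new bonds stand at an N2-C9 bond order of 0.22 at the transition state and an N5-C3 bond order of 0.36. Inside the two partners the computed structure has an N7-N5 bond order of 2.09 and a C9-C3 bond order of 2.47. N2-C9 has covered 18% of the way to its product bond order, and N5-C3 has covered 26% of the way to its product bond order. On average the two forming bonds stand at 22% of their change in bond order. The blind forecast that the transition state would be central does not hold: this is an early transition state.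

Now the energy, and I fix the terms before anything else. Energies are given in electronic energy at ωB97M-V/def2-TZVP//B3LYP-D3(BJ)/def2-SVP in the gas phase and a barrier is counted from the complex of the two partners, unless something else is named.

Which orbital pair lies closer? The gap from the HOMO of partner B to the LUMO of partner A at B3LYP-D3(BJ)/def2-SVP, 5.6 eV, is larger than the gap from the HOMO of partner A to the LUMO of partner B at B3LYP-D3(BJ)/def2-SVP, 5.0 eV. Has charge moved across? At the saddle point I find a net charge of 0.00 e on partner A at the transition state and a net charge of 0.00 e on partner B at the transition state.

Distortion has a price. The electronic distortion energy of partner A at B3LYP-D3(BJ)/def2-SVP in the gas phase, 19.3 kcal/mol, is larger than that of partner B, 7.8 kcal/mol. Against it stands an electronic interaction energy of -14.9 kcal/mol between the two distorted partners at the transition state at B3LYP-D3(BJ)/def2-SVP in the gas phase.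

What does the whole step deliver? It comes with a -66.9 kcal/mol reaction energy in electronic energy between the minima at the two ends of the path at ωB97M-V/def2-TZVP//B3LYP-D3(BJ)/def2-SVP in the gas phase.

One question remains: how high is the climb?

One set of structures, the saddle point and the minima on both sides as optimised at B3LYP-D3(BJ)/def2-SVP, gives a barrier in electronic energy above the complex of the two partners in the gas phase of 20.1 kcal/mol at B3LYP-D3(BJ)/def2-SVP, 21.5 kcal/mol at B3LYP-D3(BJ)/def2-TZVP, 25.1 kcal/mol at M06-2X/6-311+G(d,p), 23.8 kcal/mol at ωB97X-D/def2-SVP and 23.9 kcal/mol at ωB97M-V/def2-TZVP. The blind forecast of 27.0 kcal/mol for the barrier in electronic energy above the complex of the two partners at ωB97M-V/def2-TZVP//B3LYP-D3(BJ)/def2-SVP in the gas phase turned out 3.1 kcal/mol too high.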